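Do the two new bonds of this step grow as one, or does one wait for the other?

The drawn reaction is `Clc1ccccc1[N:4]=[N+:7]=[N-:3].O=C1NC(=O)[CH:9]=[CH:8]1>>O=C1NC(=O)[C@@H:9]2[N:3]=[N:7][N:4](c3ccccc3Cl)[C@H:8]12`. As drawn, from left to right, this step is a 1,3-dipolar cycloaddition of an azide to an alkene. Partner A is `[N-:3]=[N+:7]=[N:4]c1ccccc1Cl`, which bears N3, N4 and N7, and partner B is `O=C1[CH:8]=[CH:9]C(=O)N1`, which bears C8 and C9.

What can be read from the drawing comes first. In partner A the nitrogen chain runs N4, N7, N3. N7 carries the formal positive charge and N3 the formal negative one. N4 is bonded to a benzene ring, and a chlorine sits on the ring carbon next to the one bonded to N4. In partner B, C8 and C9 are joined by a double bond. Each of them carries one hydrogen and is bonded to a carbonyl carbon, and the two carbonyl carbons are joined through the ring nitrogen. Two bonds form, N4-C8 and N3-C9. N4-N7 drops to a single bond, and C8-C9 drops to a single bond. The product holds a new five-membered ring of three nitrogens and two carbons.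

Now the saddle point. How long are the two new bonds there? The optimised structure has 2.08 Å for N4-C8 and 2.09 Å for N3-C9 at the transition state. The finished ring has an N4-C8 distance of 1.47 Å at the product end of the path and an N3-C9 distance of 1.49 Å.

Distances alone leave open how much bonding is present, and that needs a definition: bond orders are Wiberg bond orders in the IAO basis and charges are IAO charges, at B3LYP-D3(BJ)/def2-SVP. The calculation finds an N4-C8 bond order of 0.36 at the transition state and an N3-C9 bond order of 0.39. What of the bonds in the two reactants? The same structure has an N4-N7 bond order of 1.37 at the transition state, a C8-C9 bond order of 1.43 and an N3-N7 bond order of 2.10.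

Where on the path does this structure lie? On average the two forming bonds stand at 39% of their change in bond order, and this is an early transition state. The opening question can now be settled: along the path N3-C9 and N4-C8 change together, and along the path the bonds change in one stage. The computed measure of that balance is a synchronicity of 0.97 at the transition state.

Which partner gives electrons? Partner A has given up 0.05 e of charge at the transition state, and partner B has taken up 0.05 e of charge at the transition state. Which pair of frontier orbitals stands closer? The gap from the HOMO of partner A to the LUMO of partner B at B3LYP-D3(BJ)/def2-SVP, 3.6 eV, is smaller than the gap from the HOMO of partner B to the LUMO of partner A at B3LYP-D3(BJ)/def2-SVP, 6.4 eV.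

The remaining questions concern energy. From here on, unless the sentence names something else, read every energy as enthalpy at ωB97M-V/def2-TZVP on geometries from B3LYP-D3(BJ)/def2-SVP in the gas phase and every barrier as measured from the separated molecules. What does it take to bend each partner into its saddle-point shape? The electronic distortion energy of partner B at B3LYP-D3(BJ)/def2-SVP in the gas phase, 7.9 kcal/mol, is smaller than that of partner A, 21.7 kcal/mol. What do the bent partners gain from each other? Against those costs stands an electronic interaction energy of -22.1 kcal/mol between the two distorted partners at the transition state at B3LYP-D3(BJ)/def2-SVP in the gas phase.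

How high is the barrier, and how firmly can one trust a single method for it? Keeping the structures of the saddle point and of the minima on both sides as B3LYP-D3(BJ)/def2-SVP gave them, the barrier in enthalpy above the separated molecules in the gas phase is 7.9 kcal/mol at B3LYP-D3(BJ)/def2-SVP, 6.8 kcal/mol at B3LYP-D3(BJ)/6-31G(d), 16.4 kcal/mol at M06-2X/def2-TZVP, 16.6 kcal/mol at ωB97X-D/def2-TZVP and 13.2 kcal/mol at ωB97M-V/def2-TZVP.

Where does the step end? The path closes with a -27.2 kcal/mol reaction energy between the separate, relaxed molecules of the two sides, in enthalpy at ωB97M-V/def2-TZVP//B3LYP-D3(BJ)/def2-SVP in the gas phase.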